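`C=[C:3](C)[CH:6](N)[NH:9][NH2:8]`

What sits at the reacting atoms? The reactant is a single open-chain molecule. C6 bears an amino group, one hydrogen and a hydrazinyl group, whose inner nitrogen N9 carries one hydrogen and whose terminal nitrogen N8 carries two, H8 among them. C3, the neighbour of C6, bears a methyl group and, through a double bond, a methylene end. Drawn with its labels, the step is `C=[C:3](C)[CH:6](N)[NH:9][NH2:8]>>[H]/[N:8]=[NH+:9]/[CH-:6]N.C=[CH:3]C`. A carbon-hydrogen bond forms, a carbon-carbon bond breaks, a hydrogen-nitrogen bond breaks and a nitrogen-nitrogen single bond becomes a double bond: this pattern the step shares with the other members of its class, steps that start from one molecule, all from a public data set, all recomputed alike. For the class it counts which bonds change and which of them share an atom, nothing else in the molecule; no member has more than 10 non-hydrogen atoms.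

Where does H8 end up, and what comes apart? H8 passes from N8 to C3: C3-H8 forms and N8-H8 breaks. C6-C3 breaks in the same step, and the one molecule becomes two.

What is new in the products? One is propene, `C=[CH:3]C`, in which C3 now bears the former H8. The other is `[H]/[N:8]=[NH+:9]/[CH-:6]N`, where N9-N8 rises to a double bond and N8 now bears a single hydrogen. This fragment is drawn with a positive formal charge on N9 and a negative formal charge on C6.

What do the reacting atoms form at the saddle point? C3, C6, N9, N8 and H8 form a ring of five atoms there.

Electronic energies in the gas phase, barriers from the minimum at the reactant end of the path; both levels on geometries from B3LYP-D3(BJ)/def2-SVP.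

The barrier of this step: 54.9 kcal/mol at B3LYP/def2-SVP; 54.6 kcal/mol at B3LYP-D3(BJ)/def2-SVP; the move, -0.3 kcal/mol. Eight of ten of the 57 steps of its class computed alike show a move between -0.9 kcal/mol and +0.3 kcal/mol, with a median of -0.4 kcal/mol: this step lies inside that span. The class's median move is small, -0.4 kcal/mol, so it is the allowance that counts; the barrier at B3LYP-D3(BJ)/def2-SVP of a next step computed alike is estimated by its barrier at B3LYP/def2-SVP with the class's median added, give or take 0.7 kcal/mol: eight of ten or more of the counted steps lay inside. This step itself: 54.9 kcal/mol at B3LYP/def2-SVP against 54.6 kcal/mol at B3LYP-D3(BJ)/def2-SVP, 0.3 kcal/mol apart; with the median added 54.5 kcal/mol, 0.1 kcal/mol apart: within the allowance. This step is one of the 57 steps counted. On the same geometries the more reliable ωB97M-V/def2-TZVP gives this step a barrier of 64.2 kcal/mol.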